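On seeing `CC[C@H]1C[C@H]1CO` beside `CC[C@@H](C)[C@@H]1CO1`, the forecaster thought of an exchange of like for like. It reasoned that one three-membered ring would be given up for another. It reasoned further that a strong bond from oxygen to hydrogen would be traded for a somewhat weaker bond from carbon to hydrogen, and that a ring bond between two carbons would be traded for a carbon-oxygen bond. The two ends of the step were therefore expected to lie close in energy. From that balance the forecaster concluded that the saddle point should lie roughly midway along the path.

The drawn structures fix what has to happen. In `CC[C@H]1[CH2:4][C@H:3]1C[OH:5]` the hydroxymethyl group hangs on the ring carbon C3, and C4 is the unsubstituted methylene of the cyclopropane. The bond C4-C3 breaks and O5-H5 breaks. The bond C3-O5 forms, which closes the epoxide of `CC[C@@H]([CH3:4])[C@@H:3]1C[O:5]1`, and C4-H5 forms, which makes C4 a methyl group. The reacting atoms C3, C4, H5 and O5 form a ring of four atoms at the transition state.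

The forecaster argued that moving a hydrogen from oxygen to a carbon that is being released from a ring should be an awkward and tightly constrained process. It thought that neither polar nor radical stabilisation would be on offer. The ethyl group and the methylene of the later epoxide were expected to act as mere alkyl spectators. The forecaster judged that unimolecular hydrogen shifts coupled to such a reorganisation of bonds should be costly, and it guessed a value in the middle of the range it associated with them. For the geometry, the forecaster pictured a carbon-oxygen contact still well stretched against a finished epoxide bond. The hydrogen was expected to be shared between oxygen and carbon, about midway in its transfer.

The geometry comes first. The hydrogen starts from an O5-H5 distance of 0.97 Å at the reactant end of the path, and the optimised saddle point has an O5-H5 distance of 1.69 Å at the transition state. Toward its new partner the same structure shows a C4-H5 distance of 1.18 Å, against a C4-H5 distance of 1.10 Å at the product end of the path. The blind forecast of 1.40 Å for C4-H5 at the transition state came out 0.22 Å too long. The ring bond goes from a C4-C3 distance of 1.51 Å at the reactant end of the path to a C4-C3 distance of 1.94 Å at the transition state. The closing epoxide bond is found with a C3-O5 distance of 2.27 Å, to be set beside a C3-O5 distance of 1.43 Å at the product end of the path. On this length, the blind forecast of 2.00 Å for C3-O5 at the transition state came out 0.27 Å too short.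

The motion at the saddle point is characterised by a single imaginary frequency of 582i cm-1. Within that mode, O5-H5 makes up 61% of the stretching of the four forming and breaking bonds in the imaginary mode, while C3-O5 makes up 0% of the stretching of the four forming and breaking bonds in the imaginary mode.

How far has each bond come? As a convention, the bond orders are of Wiberg's kind, in the IAO basis and the charges are IAO charges, at B3LYP-D3(BJ)/def2-SVP. By this count O5-H5 stands at 82% of its change in bond order at the transition state, and C4-H5 stands at 73% of its change in bond order. For the carbon skeleton, C4-C3 stands at 66% of its change in bond order, whereas C3-O5 stands at 26% of its change in bond order. Over the set, the four forming and breaking bonds have made 62% of their change in bond order on average. The calculation also returns a synchronicity of 0.81 at the transition state, and the path has a single stage. As to where the saddle point lies, the blind forecast that the transition state would be central does not hold: the saddle point is late.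

The energies remain. For these, the level is ωB97M-V/def2-TZVP//B3LYP-D3(BJ)/def2-SVP in the gas phase and the energies are given in electronic energy, unless something else is named; a barrier is counted from the minimum at the reactant end of the path. The two minima are separated by a reaction energy of 3.7 kcal/mol in electronic energy between the minima at the two ends of the path at ωB97M-V/def2-TZVP//B3LYP-D3(BJ)/def2-SVP in the gas phase. Two other functionals serve as a check on the height of the saddle point: one gives a barrier of 72.2 kcal/mol in electronic energy above the minimum at the reactant end of the path at B3LYP-D3(BJ)/def2-SVP in the gas phase. The other yields a barrier of 77.9 kcal/mol in electronic energy above the minimum at the reactant end of the path at M06-2X/def2-TZVP//B3LYP-D3(BJ)/def2-SVP in the gas phase. The reference treatment arrives at a barrier of 73.7 kcal/mol in electronic energy above the minimum at the reactant end of the path at ωB97M-V/def2-TZVP//B3LYP-D3(BJ)/def2-SVP in the gas phase. The blind forecast of 64.0 kcal/mol for the barrier in electronic energy above the minimum at the reactant end of the path at ωB97M-V/def2-TZVP//B3LYP-D3(BJ)/def2-SVP in the gas phase came out 9.7 kcal/mol too low.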